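`CC(=O)[N:3]=[S@@:2](C(F)(F)F)[CH2:9][CH:7]=[CH2:5]`

S2 carries three things in the reactant: the trifluoromethyl group, a double bond to N3, and the allyl chain, attached through C9. N3 bears the acetyl group, and the far end of the allyl chain, C5, is a terminal methylene joined by a double bond to C7. The whole step as drawn: `CC(=O)[N:3]=[S@@:2](C(F)(F)F)[CH2:9][CH:7]=[CH2:5]>>CC(=O)[N:3]([CH2:5][CH:7]=[CH2:9])[S:2]C(F)(F)F`.

Comparing the two sides, C5-N3 is the new bond and C9-S2 breaks. C7-C9 rises to a double bond and C5-C7 drops to a single bond. Nitrogen ends up with three single bonds: to the acetyl carbon, to sulfur and to C5. The step drawn here, read from left to right, is a [2,3] rearrangement of an allyl sulfilimine to an N-allyl sulfenamide.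

How high is the saddle point between these two structures? What happens to that number when I change the kind of energy, and what happens when I change the point where the count starts? Note to self: one saddle point, several correct numbers called "the barrier".

Unless something else is named, an energy here is an electronic energy at ωB97M-V/def2-TZVP on geometries from B3LYP-D3(BJ)/def2-SVP in the gas phase, and a barrier is counted from the reactant at its lowest located minimum. On that convention the step has a 17.6 kcal/mol barrier in electronic energy above the reactant at its lowest located minimum at ωB97M-V/def2-TZVP//B3LYP-D3(BJ)/def2-SVP in the gas phase. Every other kind of energy below gets placed beside this one.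

Now up the ladder of energy kinds, one term at a time. Zero-point energy is the vibrational energy that a molecule retains even in its lowest vibrational state. With that term included, the step has a 17.0 kcal/mol barrier in electronic energy with zero-point energy above the reactant at its lowest located minimum at ωB97M-V/def2-TZVP//B3LYP-D3(BJ)/def2-SVP in the gas phase. Enthalpy is the next rung, and there the step has a 16.5 kcal/mol barrier in enthalpy above the reactant at its lowest located minimum at ωB97M-V/def2-TZVP//B3LYP-D3(BJ)/def2-SVP in the gas phase. Going from electronic energy to enthalpy at B3LYP-D3(BJ)/def2-SVP in the gas phase lowers the barrier, counted from the reactant at its lowest located minimum, by 1.1 kcal/mol.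

Then free energy, in the plain harmonic treatment of the vibrations, where the calculation finds an 18.4 kcal/mol barrier in free energy (harmonic, 1 atm) above the reactant at its lowest located minimum at ωB97M-V/def2-TZVP//B3LYP-D3(BJ)/def2-SVP in the gas phase. The low modes are the next thing to change, and with the treatment after Grimme the step has a 17.8 kcal/mol barrier in free energy (low modes after Grimme, 1 atm) above the reactant at its lowest located minimum at ωB97M-V/def2-TZVP//B3LYP-D3(BJ)/def2-SVP in the gas phase. Going from electronic energy to free energy (low modes after Grimme, 1 atm) at B3LYP-D3(BJ)/def2-SVP in the gas phase moves the barrier, counted from the reactant at its lowest located minimum, by 0.2 kcal/mol, which counts as about the same.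

The standard state is the final rung. With harmonic vibrations, the other standard state gives an 18.4 kcal/mol barrier in free energy (harmonic, 1 M) above the reactant at its lowest located minimum at ωB97M-V/def2-TZVP//B3LYP-D3(BJ)/def2-SVP in the gas phase. The low-mode treatment there gives a 17.8 kcal/mol barrier in free energy (low modes after Grimme, 1 M) above the reactant at its lowest located minimum at ωB97M-V/def2-TZVP//B3LYP-D3(BJ)/def2-SVP in the gas phase.

Where does the count start? Up to here, every barrier has started from the reactant at its lowest located minimum. The minimum at the reactant end of the path is a starting point of its own. From that minimum the step has a 16.6 kcal/mol barrier in electronic energy above the minimum at the reactant end of the path at ωB97M-V/def2-TZVP//B3LYP-D3(BJ)/def2-SVP in the gas phase.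

And where does the step lead? The step has a reaction energy of -26.5 kcal/mol in electronic energy between the minima at the two ends of the path at ωB97M-V/def2-TZVP//B3LYP-D3(BJ)/def2-SVP in the gas phase. The same path has a reaction energy of -32.7 kcal/mol in electronic energy between the minima at the two ends of the path at B3LYP-D3(BJ)/def2-SVP in the gas phase.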